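At the reactant end of the path no bond has started to change, and the atoms stand as on the left of the reaction `C[Si:4](C)(C)[N:5](c1cccc(C#N)c1)[CH:7]=[O:8]>>C[Si:4](C)(C)[O:8]/[CH:7]=[N:5]/c1cccc(C#N)c1`. The step drawn here, read from left to right, is a 1,3-shift of a silyl group from nitrogen to oxygen.

The reactant, `C[Si:4](C)(C)[N:5]([CH:7]=[O:8])c1cccc(C#N)c1`, is a formamide in which the nitrogen atom N5 carries three substituents: the silicon atom Si4, the carbonyl carbon C7 and a benzene ring. Si4 belongs to a trimethylsilyl group, so that three methyl groups and N5 make up its four single bonds. C7 bears one hydrogen atom and is joined to N5 by a single bond and to O8 by a double bond. O8 is terminal and carries no other group. The benzene ring is attached to N5 through one ring carbon, and a cyano group stands meta to that carbon. The reacting atoms therefore form the unbranched chain Si4, N5, C7, O8, with the silicon atom at one end and the oxygen atom at the other.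

Four bonds of this chain change in the step as drawn. Si4-O8 forms, which joins the two ends of the chain. Si4-N5 breaks. N5-C7 rises to a double bond, and C7-O8 drops to a single bond. One bond thus forms, one breaks, and two change their order.

The product, `C[Si:4](C)(C)[O:8]/[CH:7]=[N:5]/c1cccc(C#N)c1`, is an isomer of the reactant. Its oxygen atom O8 now links the trimethylsilyl group to C7, and C7 keeps its hydrogen atom. N5 has lost the silicon atom and carries only the benzene ring beside its double bond to C7. The three methyl groups, the benzene ring and the cyano group are attached in the same way on both sides of the reaction, and neither structure carries a formal charge.

Energies are electronic, at B3LYP-D3(BJ)/def2-SVP in the gas phase, counted from the minimum at the reactant end of the path; how far a bond has come means the share made of its change in Wiberg bond order between the path's two ends. The step has a barrier of 20.0 kcal/mol and a reaction energy of +1.5 kcal/mol. At the saddle point Si4-O8 measures 2.05 Å (bond order 0.36) and Si4-N5 measures 2.10 Å (bond order 0.42). 48%: so far, on the mean, the two forming and breaking bonds have come at the saddle point; over 46 steps of the class, computed alike, the median is 51%, and the middle eight tenths run from 48% to 55%: this step lies at the lower edge of that span, within a point of its end. Of these steps the half with a reaction energy of +9.2 kcal/mol or under has its saddle points at a median of 49%, the other half at 53%: in this class the bonds have come less far at the saddle points of the less uphill steps; this step is of the less uphill half. Three classes, computed alike and ordered by their median reaction energies, each with that median and, behind it, the median of how far the bonds have come at its saddle points: 233 steps of the kind a 1,3-dipolar cycloaddition of a diazo compound to an alkyne: -44.0 kcal/mol, 27%; 342 steps of the kind a [2+2] cycloaddition of a ketene with a carbonyl compound to a beta-lactone: -30.7 kcal/mol, 34%; this step's own class, 46 steps: +9.2 kcal/mol, 51%. On a next step of this step's class allow for 4 points to either side of the class's median: eight of ten or more of its steps lie within that; less far the less uphill that next step is.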